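The bonds to be made in `Cl/[CH:9]=[CH:8]/[CH:4]=[CH2:7].C1CC1[CH:3]=[O:1]>>Cl[C@@H:9]1[CH:8]=[CH:4][CH2:7][O:1][C@H:3]1C1CC1` are C9-C3 and C7-O1. As drawn, from left to right, this step is a hetero-Diels-Alder reaction of a diene with a heterodienophile. The diene is a chain of four carbons, C9, C8, C4 and C7, drawn with double bonds at C9-C8 and C4-C7 and a single bond at C8-C4. C9 carries a chlorine atom and one hydrogen, C8 and C4 carry one hydrogen each, and C7 is a methylene end. The heterodienophile is an aldehyde: C3 is double-bonded to O1 and carries one hydrogen and a cyclopropyl group. C9-C3 forms between the chlorine-bearing end of the diene and the carbonyl carbon; C7-O1 forms between the methylene end and the carbonyl oxygen. C9-C8 drops to a single bond, C4-C7 drops to a single bond, and C3-O1 drops to a single bond, while C8-C4 rises to a double bond. At the saddle point the reacting atoms form a ring of six atoms, exo with cyclopropyl as the reference group. The product is a six-membered ring with O1 as its one heteroatom; C9 and C3, now neighbours in it, are drawn as stereocentres, C9 bearing chlorine and hydrogen, C3 cyclopropyl and hydrogen. In this class two molecules meet at the saddle point; level, geometries and harmonic frequencies: B3LYP-D3(BJ)/def2-SVP; ideal gases, 298.15 K, 1 atm each; barriers count from the separated molecules. The Gibbs free energy of activation is the electronic barrier plus the changes in zero-point energy and thermal enthalpy, plus the entropy term, which is minus the temperature times the change in entropy. This step has an electronic barrier of 22.6 kcal/mol; in free energy it stands at 38.0 kcal/mol: a correction of +15.4 kcal/mol. +14.4 kcal/mol is the entropy term by itself: where two molecules moved and turned freely, one unit does so at the saddle point, and the rest has become vibration. Over 630 counted steps of the class: a median correction of +15.1 kcal/mol, +14.2 kcal/mol to +15.9 kcal/mol for four in five; this step's correction lies inside that range. With only the electronic barrier of a further step in hand: add 15.1 kcal/mol, keep 0.9 kcal/mol as margin; at least four of five counted steps lay inside. Checked on this step itself: 37.7 kcal/mol from the rule, 38.0 kcal/mol from the calculation, a distance of 0.3 kcal/mol, inside the margin.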